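Look at what hangs on the reacting atoms of `C1CCC([C:7]([CH2:2][O:9][CH:4]=[CH2:3])=[CH2:5])C1`. C7 carries the cyclopentyl ring, and it is also joined to two chain carbons: the methylene end C5 by a double bond and C2 by a single bond. C2 is bonded to the ether oxygen O9, and O9 carries the vinyl group, with C4 double-bonded to C3. So the ring sits on the central carbon of the allyl part. The two carbons that have to meet, C3 and C5, bear only hydrogens, and C2 and C4 carry no substituent either. No second ring is fused into the reacting atoms.

The change can be read straight off the drawing. The whole rearrangement is `C1CCC([C:7]([CH2:2][O:9][CH:4]=[CH2:3])=[CH2:5])C1>>C1CCC([C:7](=[CH2:2])[CH2:5][CH2:3][CH:4]=[O:9])C1`, and it leads to the aldehyde `[CH2:2]=[C:7]([CH2:5][CH2:3][CH:4]=[O:9])C1CCCC1`. The bond O9-C2 breaks and the new bond C3-C5 forms. In the same step, C4-O9 rises to a double bond and C2-C7 rises to a double bond, while C3-C4 drops to a single bond and C7-C5 drops to a single bond.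

Both paths make and break exactly these bonds. They part by the shape of the transition state. At the transition state the reacting atoms C2, C7, C5, C3, C4 and O9 form a ring of six atoms: on one path a boat, on the other a chair.

The forecaster reasoned that an open chain like this one would normally favour the chair. It reasoned that the boat would put the two pi-fragments eclipsed over each other, while the chair would stagger them. The forecaster thought that a group on C7 would point outward in both shapes and would do little to change the preference. It argued that the cyclopentyl ring would be flexible enough to impose no special constraint. It judged that nothing in the molecule would force the boat. The forecaster expected that the chair transition state would lie below the boat by the margin of a simple allyl vinyl ether.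

Barriers are counted from the reactant at its lowest located minimum; unless something else is named they are given in electronic energy, in the gas phase, at ωB97M-V/def2-TZVP//B3LYP-D3(BJ)/def2-SVP. On the order of the two paths, the blind forecast that the chair path would have the lower barrier holds: the barrier in electronic energy above the reactant at its lowest located minimum at ωB97M-V/def2-TZVP//B3LYP-D3(BJ)/def2-SVP in the gas phase on the chair path, 34.1 kcal/mol, is lower than that on the boat path, 38.7 kcal/mol. The blind forecast of 6.0 kcal/mol for the gap by which the chair path would lie below the other, both barriers taken in electronic energy above the reactant at its lowest located minimum at ωB97M-V/def2-TZVP//B3LYP-D3(BJ)/def2-SVP in the gas phase, came out 1.4 kcal/mol too large, which counts as a hit.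

The chair path is favoured over the boat path, of the paths computed, and the barrier in electronic energy above the reactant at its lowest located minimum at ωB97M-V/def2-TZVP//B3LYP-D3(BJ)/def2-SVP in the gas phase of the boat path lies 4.6 kcal/mol above that of the chair path. Both paths end at the same aldehyde. For the energy of the whole change, the reaction energy in electronic energy between the separate, relaxed molecules of the two sides at ωB97M-V/def2-TZVP//B3LYP-D3(BJ)/def2-SVP in the gas phase on the chair path, -16.5 kcal/mol, and that on the boat path, -16.5 kcal/mol, are about the same.

Next come the transition states themselves, and for them bond orders are Wiberg bond orders in the IAO basis, at B3LYP-D3(BJ)/def2-SVP. How far has each bond moved on each path? On the place along the path, the transition state is central in both paths. The two paths are about the same in the mean share of their change in bond order that the two forming and breaking bonds have made and the share of its change in bond order that C3-C5 has made, all at the transition state.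

The bond to watch next is O9-C2. On the boat path, at the boat transition state, O9-C2 is further along than C3-C5, and O9-C2 has covered 60% of the way to its product bond order at the boat transition state. Turning to the chair, at the chair transition state, C3-C5 is less advanced than O9-C2, and O9-C2 has covered 54% of the way to its product bond order at the chair transition state. Side by side, the share of its change in bond order that O9-C2 has made at the boat transition state, 60%, is larger than that at the chair transition state, 54%. On the timing of the two bonds, the synchronicity at the boat transition state, 0.66, is smaller than that at the chair transition state, 0.74.

For a second reading of the two barriers, the barrier in electronic energy above the reactant at its lowest located minimum at B3LYP-D3(BJ)/def2-SVP in the gas phase on the boat path, 32.1 kcal/mol, is higher than that on the chair path, 28.2 kcal/mol.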